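A: In `[CH2:8]=[CH:5][CH2:9][O:10][c:2]1ccc[c:3](-c2ccc(Cl)cc2)[cH:6]1` the ring carbon C2 carries the ether oxygen O10, and O10 carries the allyl chain C9, C5, C8, whose double bond lies between C5 and C8. Next to C2 stands C6, a ring carbon bearing a hydrogen. Next to C6 stands C3, which carries the chlorophenyl group.

B: And what does the product `C=CC[C@@H]1C(=O)C=CC=C1c1ccc(Cl)cc1` have at those atoms?

A: There C6 is a saturated ring carbon that keeps its hydrogen and holds the chain through C8. C2 is now a carbonyl carbon. So C6-C8 forms and O10-C9 breaks. C2-O10 rises to a double bond, C9-C5 rises to a double bond, and C5-C8 drops to a single bond.

B: What shape does the calculation give the transition state?

A: Six of the labelled atoms form a ring there, C2, O10, C9, C5, C8 and C6, and the ring is a boat.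

B: Suppose we had only the structures. How many stages would one look for?

A: The forecaster reasoned that a shift of this type passes through a single transition state with no intermediate. It expected the bond breaking and the bond making to be coupled through the cyclic array of six atoms.

B: Which bond should move first?

A: The forecaster argued that the ether oxygen would be a good leaving partner. It expected the ring to resist the new bond at C6 until late, so cleavage of O10-C9 should lead along the path. The transition state should sit near the middle of the path.

B: And the height of the barrier?

A: The forecaster thought the chlorophenyl group should have only a small effect on the barrier. It reasoned that eclipsing in the boat would add to the barrier.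

B: Then let us walk the path. Which terms do we use?

A: For the energies, unless something else is named, an energy here is an electronic energy at B3LYP-D3(BJ)/def2-SVP in the gas phase, and a barrier is counted from the minimum at the reactant end of the path. For the bonds, the bond orders are of Wiberg's kind, in the IAO basis.

B: What is there to look at in the molecule?

A: Watch the forming bond and the breaking bond, C6-C8 and O10-C9. 51% into the stretch of the path in which the bonds change, the electronic energy at B3LYP-D3(BJ)/def2-SVP in the gas phase stands at 36.5 kcal/mol above the minimum at the reactant end of the path; C6-C8 is 2.30 Å long (bond order 0.30), O10-C9 is 2.14 Å long (0.30).

B: Where on that stretch does the transition state lie?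

A: The transition state comes at 54% of the stretch of the path in which the bonds change. As for its place, the blind forecast that the transition state would be central holds: judged by how far the bond changes have come, the transition state is central.

B: How high is that saddle point?

A: The calculation gives a barrier of 36.6 kcal/mol in electronic energy above the minimum at the reactant end of the path at B3LYP-D3(BJ)/def2-SVP in the gas phase. Beside it stands a barrier of 43.8 kcal/mol in electronic energy above the minimum at the reactant end of the path at ωB97M-V/def2-TZVP//B3LYP-D3(BJ)/def2-SVP in the gas phase. The blind forecast of 34.0 kcal/mol for the barrier in electronic energy above the minimum at the reactant end of the path at B3LYP-D3(BJ)/def2-SVP in the gas phase was 2.6 kcal/mol too low.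

B: Now the same two bonds on the far side of the saddle point.

A: 75% into the stretch of the path in which the bonds change, the electronic energy at B3LYP-D3(BJ)/def2-SVP in the gas phase stands at 32.9 kcal/mol above the minimum at the reactant end of the path; C6-C8 is 2.00 Å long (bond order 0.62), O10-C9 is 2.38 Å long (0.10).

B: Do the two bonds change together or one after the other?

A: O10-C9 reaches half of its change at 37% of the stretch of the path in which the bonds change, and C6-C8 reaches half of its change at 64% of that stretch. In the optimised saddle-point structure, at the transition state, C6-C8 is less advanced than O10-C9. On the sequence, the blind forecast that O10-C9 would change before C6-C8 along the path holds: along the path O10-C9 changes before C6-C8.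

B: And the path as a whole, from the reactant end to the product end?

A: The forecast that the path would run in one stage holds: the path runs in one stage.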